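I start with the drawing: `CC(C)O/[C:7]([CH:5]=[CH2:8])=[CH:9]/[C:2](C)=[C:4]=O>>CC(C)O[C:7]1=[CH:5][CH2:8][C:4](=O)[C:2](C)=[CH:9]1`

C4 is the central carbon of the ketene, double-bonded to its oxygen and to C2. C2 carries a methyl group and is joined to C9. C9 is double-bonded to C7. C7 carries the isopropoxy group and also the vinyl group, C5 double-bonded to the methylene end C8. The new bond is C4-C8. C2-C9 rises to a double bond. C7-C5 rises to a double bond. C4-C2 drops to a single bond. C9-C7 and C5-C8 each drop to a single bond. The product holds a six-membered ring with a ketone in it.

As drawn, from left to right, this step is a six-electron ring closure of a dienylketene to a cyclohexa-2,4-dienone.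

Now my questions. How high is the climb to the saddle point? Is that height one number, or several? What happens to it when I change the kind of energy, and what happens when I change the level?

I fix the convention before any number: barriers are counted from the reactant at its lowest located minimum; unless something else is named they are given in electronic energy, in the gas phase, at ωB97M-V/def2-TZVP//B3LYP-D3(BJ)/def2-SVP. The closure has a barrier in electronic energy above the reactant at its lowest located minimum at ωB97M-V/def2-TZVP//B3LYP-D3(BJ)/def2-SVP in the gas phase that comes to 16.3 kcal/mol.

I go through the kinds of energy in turn. Zero-point energy comes in, and the step has a barrier in electronic energy with zero-point energy above the reactant at its lowest located minimum at ωB97M-V/def2-TZVP//B3LYP-D3(BJ)/def2-SVP in the gas phase that comes to 15.7 kcal/mol. Enthalpy is next, with a barrier in enthalpy above the reactant at its lowest located minimum at ωB97M-V/def2-TZVP//B3LYP-D3(BJ)/def2-SVP in the gas phase that comes to 15.1 kcal/mol. I check that move at the geometry's own level: going from electronic energy to enthalpy at B3LYP-D3(BJ)/def2-SVP in the gas phase lowers the barrier, counted from the reactant at its lowest located minimum, by 1.2 kcal/mol.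

The free energy of activation is the Gibbs energy of the saddle point minus that of the reactant. With harmonic modes, the step has a barrier in free energy (harmonic, 1 atm) above the reactant at its lowest located minimum at ωB97M-V/def2-TZVP//B3LYP-D3(BJ)/def2-SVP in the gas phase that comes to 16.9 kcal/mol. I keep the harmonic modes and change the standard state, and I find a barrier in free energy (harmonic, 1 M) above the reactant at its lowest located minimum at ωB97M-V/def2-TZVP//B3LYP-D3(BJ)/def2-SVP in the gas phase that comes to 16.9 kcal/mol. Then I change the treatment of the low modes, and the step has a barrier in free energy (low modes after Grimme, 1 atm) above the reactant at its lowest located minimum at ωB97M-V/def2-TZVP//B3LYP-D3(BJ)/def2-SVP in the gas phase that comes to 16.5 kcal/mol. With that treatment and the other standard state, I arrive at a barrier in free energy (low modes after Grimme, 1 M) above the reactant at its lowest located minimum at ωB97M-V/def2-TZVP//B3LYP-D3(BJ)/def2-SVP in the gas phase that comes to 16.5 kcal/mol.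

Now I hold the geometries still and vary the level. On the geometries optimised at B3LYP-D3(BJ)/def2-SVP, the saddle point's and those of the minima on both sides, the barrier in electronic energy above the reactant at its lowest located minimum in the gas phase comes to 12.5 kcal/mol at B3LYP-D3(BJ)/def2-SVP, 13.1 kcal/mol at B3LYP/6-31G(d), 13.7 kcal/mol at B3LYP-D3(BJ)/def2-TZVP, 16.5 kcal/mol at M06-2X/def2-TZVP and 16.3 kcal/mol at ωB97M-V/def2-TZVP. I take the shifts one at a time. Set against B3LYP-D3(BJ)/def2-SVP, B3LYP/6-31G(d)//B3LYP-D3(BJ)/def2-SVP moves the barrier, counted from the reactant at its lowest located minimum, by 0.6 kcal/mol, which counts as about the same, both in electronic energy in the gas phase. Next, set against B3LYP-D3(BJ)/def2-SVP, B3LYP-D3(BJ)/def2-TZVP//B3LYP-D3(BJ)/def2-SVP raises the barrier, counted from the reactant at its lowest located minimum, by 1.2 kcal/mol, both in electronic energy in the gas phase. Then, set against B3LYP-D3(BJ)/def2-SVP, M06-2X/def2-TZVP//B3LYP-D3(BJ)/def2-SVP raises the barrier, counted from the reactant at its lowest located minimum, by 4.0 kcal/mol, both in electronic energy in the gas phase.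

Where does the step lead? The closure has a reaction energy of -33.5 kcal/mol in electronic energy between the minima at the two ends of the path at B3LYP-D3(BJ)/def2-SVP in the gas phase. It also has a reaction energy of -33.5 kcal/mol in electronic energy between the minima at the two ends of the path at ωB97M-V/def2-TZVP//B3LYP-D3(BJ)/def2-SVP in the gas phase.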